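Notes to self on `CC(=O)c1cccc[c:1]1[O:8][C:7](C)=[S:9]>>CC(=O)c1cccc[c:1]1[S:9][C:7](C)=[O:8]`: C1-S9 has to be made and C1-O8 has to be broken. As drawn, from left to right, this step is a 1,3 shift of an aryl group from oxygen to sulfur in O-aryl thiono compounds. The reactant `CC(=O)c1cccc[c:1]1[O:8][C:7](C)=[S:9]` is a thiono ester: C7 carries a methyl group, a double bond to S9 and a single bond to O8, and O8 links it to the benzene ring at C1. The ring carbon next to C1 carries an acetyl group, ortho to O8. The group that shifts is that substituted ring, attached through C1. S9 starts as a terminal atom, bonded to C7 alone. The product `C[C:7](=[O:8])[S:9][c:1]1ccccc1C(C)=O` is a thioester: C1 now bears S9 through the new bond, S9 bridges the ring and C7, C7-S9 drops to a single bond, and O8-C7 rises to a double bond, leaving O8 as a carbonyl oxygen on C7 alone. Barriers from the reactant at its lowest located minimum, in electronic energy, in the gas phase, on geometries optimised at B3LYP-D3(BJ)/def2-SVP. The barrier of this step: 38.7 kcal/mol at B3LYP/def2-SVP; 38.9 kcal/mol at B3LYP-D3(BJ)/def2-SVP; the move, +0.2 kcal/mol. Computed alike, 253 steps of its class show a median move of -0.2 kcal/mol; eight of ten moves range from -0.5 kcal/mol to +0.3 kcal/mol: this step lies inside that span. The class's median move is small, -0.2 kcal/mol, so it is the allowance that counts; what carries over to a next step computed alike is the barrier at B3LYP/def2-SVP plus the class's median, with an allowance of 0.5 kcal/mol, as an estimate of the barrier at B3LYP-D3(BJ)/def2-SVP: the sum lay that near in eight of ten or more of the steps counted. If nothing is added, this step's barrier at B3LYP/def2-SVP is 0.2 kcal/mol off the one at B3LYP-D3(BJ)/def2-SVP; with the median added the sum reads 38.5 kcal/mol and misses by 0.4 kcal/mol: within the allowance; here the barrier at B3LYP/def2-SVP taken as it is lies nearer than the sum. This step is itself among the 253 steps counted.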